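The ethoxycarbonyl member: `CCOC(=O)[C:9]1=[C:4](C)[N:10](C)[C:2](=[O:5])[C:6]1=[O:3]>>CCOC(=O)[C:9](/[C:4](C)=[N:10]/C)=[C:6]=[O:3].[C-:2]#[O+:5]`

The trimethylsilyl member: `C[Si](C)(C)[C:9]1=[C:4](C)[N:10](C)[C:2](=[O:5])[C:6]1=O>>C[Si](C)(C)[C:9](/[C:4](C)=[N:10]/C)=[C:6]=O.[C-:2]#[O+:5]`

The two reactions drawn here belong to one class: read from left to right, each is a loss of carbon monoxide from a pyrrole-2,3-dione to an imidoylketene.

The two structures differ at one position: C9 carries an ethoxycarbonyl group in the ethoxycarbonyl member and a trimethylsilyl group in the trimethylsilyl member. Each reactant is a five-membered ring of N10, C2, C6, C9 and C4. C2 is a carbonyl carbon bearing O5 and bonded to the ring nitrogen N10, C6 is a ketone carbon beside it, and C4 and C9 are joined by the ring's double bond. Methyl groups stand on N10 and on C4. In both members two bonds break, N10-C2 and C2-C6, and no bond forms between atoms that were apart. C2 leaves the ring with O5, and C2-O5 rises to a triple bond. The ring opens to a chain: N10-C4 rises to a double bond, C9-C4 drops to a single bond, and C6-C9 rises to a double bond. The varied group stays on C9, an atom that neither gains nor loses a neighbour; C9 stands next to C6, which loses its bond to C2. The products are carbon monoxide and an imidoylketene, whose imine carbon C4 and ketene carbon C6 are both bonded to C9.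

Every barrier below is computed at B3LYP-D3(BJ)/def2-SVP in the gas phase; a gap is called only where it is larger than 1.0 kcal/mol; a barrier means, for both members, the height above the reactant at its lowest located minimum; both kinds of energy rest on the geometries computed at B3LYP-D3(BJ)/def2-SVP, and the harmonic frequencies are computed there too; for the free energies every molecule counts as an ideal gas at 1 atm and 298.15 K.

In electronic energy one finds a barrier of 48.1 kcal/mol for the ethoxycarbonyl member and of 46.2 kcal/mol for the trimethylsilyl member, a gap of 1.9 kcal/mol with the trimethylsilyl member as the lower.

The ethoxycarbonyl member's barrier stands at 43.3 kcal/mol and the trimethylsilyl member's at 42.0 kcal/mol in free energy; between the two lies a gap of 1.3 kcal/mol, the trimethylsilyl member being the lower.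

The barriers move by -4.8 kcal/mol for the ethoxycarbonyl member and by -4.2 kcal/mol for the trimethylsilyl member between electronic energy and free energy; the gap, the trimethylsilyl member's barrier less the ethoxycarbonyl member's, goes from -1.9 kcal/mol to -1.3 kcal/mol: a move of 0.6 kcal/mol.

Taking the counted pairs of the class together, 218 pairs of 155 reactions, by size, the median move is 4.6 kcal/mol for a barrier and 0.3 kcal/mol for a gap, and eight gaps of ten move by 0.7 kcal/mol or less; 152 of the pairs have a gap that is called in electronic energy: in free energy the order is kept in 146 of these, turned round in none and too close to call in 6; this pair is one of those counted.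

Turning to a further pair of the class, the estimate of the gap in free energy is the gap in electronic energy, to within 0.7 kcal/mol in eight cases of ten; a barrier by itself moves by 4.6 kcal/mol in the median, at least twice as far as a gap (0.3 kcal/mol); these numbers are on the change of the kind of energy alone, not on how true the harmonic treatment is.

This pair's own move of the gap, 0.6 kcal/mol, lies within the 0.7 kcal/mol that covers eight cases of ten; the trimethylsilyl member has the lower barrier in electronic energy and in free energy alike: the order holds.

How often such an estimate holds was counted on some computed cases of the class; for further cases it may hold less often.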